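What can be read off before anything is computed? Start with the two molecules, `[CH:6]#[N+:3][NH-:1]` and `c1ccc(C[C:9]#[CH:2])nc1`. On one side, C6 carries one hydrogen and a triple bond to N3, N3 bears the formal positive charge, and N1 bears one hydrogen and the formal negative charge. On the other side, C2 is the terminal carbon of a triple bond and carries one hydrogen. Its partner C9 carries a methylene group, and that methylene links to a pyridine ring at the carbon beside the ring nitrogen. The two ends of the chain differ, and so do the two carbons of the triple bond, so there are two ways to join them.

What has to be known next is which atoms meet. The substituted carbon at carbon path is `[CH:6]#[N+:3][NH-:1].c1ccc(C[C:9]#[CH:2])nc1>>c1ccc(C[c:9]2[cH:6][n:3][nH:1][cH:2]2)nc1`, where the new bonds are C6-C9 and N1-C2. The substituted carbon at nitrogen path is `[CH:6]#[N+:3][NH-:1].c1ccc(C[C:9]#[CH:2])nc1>>c1ccc(C[c:9]2[nH:1][n:3][cH:6][cH:2]2)nc1`, where the new bonds are C6-C2 and N1-C9. Both close a ring of five atoms. In `c1ccc(C[c:9]2[cH:6][n:3][nH:1][cH:2]2)nc1` N1 is bonded to C2, and in `c1ccc(C[c:9]2[cH:2][cH:6][n:3][nH:1]2)nc1` N1 is bonded to C9.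

What would one expect from the structures alone? The forecaster reasoned that C6 would be the nucleophilic end of the dipole. It reasoned that the alkyl group on C9 would push the accepting character onto C2, which is probably mistaken, as an alkyl group usually makes the terminal carbon the more electron-rich one. It thought that C6 should pair with C2 and N1 with C9. The nitrogen end should also approach the substituted carbon C9 more freely than the carbon end would. The forecaster expected that the substituted carbon at nitrogen path would have the lower barrier.

Unless the sentence names something else, read every energy as electronic energy at ωB97M-V/def2-TZVP on geometries from B3LYP-D3(BJ)/def2-SVP in the gas phase and every barrier as measured from the separated molecules. The blind forecast that the substituted carbon at nitrogen path would have the lower barrier does not hold: the barrier in electronic energy above the separated molecules at ωB97M-V/def2-TZVP//B3LYP-D3(BJ)/def2-SVP in the gas phase on the substituted carbon at carbon path, 9.8 kcal/mol, and that on the substituted carbon at nitrogen path, 8.9 kcal/mol, are about the same.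

A barrier says nothing about where the atoms stand, so what do the two saddle points look like, atom by atom? The substituted carbon at carbon path has 2.30 Å for C6-C9 and 2.43 Å for N1-C2 at the transition state of the substituted carbon at carbon path. A distance alone leaves open how much bond exists there, and that needs a definition. Bond orders are Wiberg bond orders in the IAO basis, at B3LYP-D3(BJ)/def2-SVP. C6-C9 has made 18% of its change in bond order at the transition state of the substituted carbon at carbon path, and N1-C2 has made 16% of its change in bond order. Is one new bond running in front of the other? C6-C9 and N1-C2 are about equally far along at the transition state of the substituted carbon at carbon path.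

The same questions go to the rival path. The substituted carbon at nitrogen path has 2.36 Å for C6-C2 and 2.33 Å for N1-C9 at the transition state of the substituted carbon at nitrogen path. C6-C2 has made 18% of its change in bond order, and N1-C9 has made 17% of its change in bond order. And the balance between its two new bonds? At the transition state of the substituted carbon at nitrogen path, C6-C2 and N1-C9 are about equally far along. Where do the two saddle points fall between reactants and products? The transition state is early in both paths.

How far apart, then, do the two barriers stand? The barrier in electronic energy above the separated molecules at ωB97M-V/def2-TZVP//B3LYP-D3(BJ)/def2-SVP in the gas phase of the substituted carbon at nitrogen path and that of the substituted carbon at carbon path lie 0.9 kcal/mol apart, which counts as about the same. Can a verdict between the paths be drawn from that gap? The substituted carbon at nitrogen path and the substituted carbon at carbon path lie too close to name a winner.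

Two further questions remain open. How do the two products compare? The reaction energy in electronic energy between the separate, relaxed molecules of the two sides at ωB97M-V/def2-TZVP//B3LYP-D3(BJ)/def2-SVP in the gas phase on the substituted carbon at nitrogen path, -113.4 kcal/mol, is lower than that on the substituted carbon at carbon path, -109.7 kcal/mol. And what becomes of the two barriers when the energies come from the method that produced the geometries? The barrier in electronic energy above the separated molecules at B3LYP-D3(BJ)/def2-SVP in the gas phase on the substituted carbon at nitrogen path, 3.7 kcal/mol, is lower than that on the substituted carbon at carbon path, 6.7 kcal/mol.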